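Each reactant carries one substituent next to its reacting atoms, and that is where we begin: `FC(F)(F)c1cccc([N:6]=[N+:4]=[N-:2])c1.C[CH:7]=[CH2:5]>>C[C@H:7]1[N:2]=[N:4][N:6](c2cccc(C(F)(F)F)c2)[CH2:5]1` Along the nitrogen chain, N6 carries the aryl ring with its trifluoromethyl group, N4 stands in the middle, and N2 at the other end carries no substituent. On the other reactant, C7 bears the methyl group and C5 is a methylene end. As drawn, from left to right, this step is a 1,3-dipolar cycloaddition of an azide to an alkene.

Reading across the arrow, N6 ends up joined to C5 and N2 to C7, so the product holds a ring of five atoms, with the aryl ring on N6 and the methyl group on C7. Two bonds form, N6-C5 and N2-C7. C5-C7 drops to a single bond, and N6-N4 drops to a single bond. The saddle point and the minima on both sides are optimised at B3LYP-D3(BJ)/def2-SVP, and every other level we look at is a single point on those geometries. At the saddle point the reacting atoms form a ring of five atoms.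

So we have two open questions on the board. Which number does each level give for the barrier, and which for the reaction energy? And how far does each of the other levels stand from the geometry's own?

Before any energy, we fix the convention: unless something else is named, an energy here is an electronic energy at B3LYP-D3(BJ)/def2-SVP in the gas phase and a barrier is counted from the separated molecules. We take the levels one functional after another and one basis set after another, beginning with the geometry's own. The calculation gives a barrier that comes to 13.4 kcal/mol in electronic energy above the separated molecules at B3LYP-D3(BJ)/def2-SVP in the gas phase. Changing the basis set, we have a barrier that comes to 11.8 kcal/mol in electronic energy above the separated molecules at B3LYP-D3(BJ)/6-31G(d)//B3LYP-D3(BJ)/def2-SVP in the gas phase. With the remaining basis set, the computed value is a barrier that comes to 16.8 kcal/mol in electronic energy above the separated molecules at B3LYP-D3(BJ)/def2-TZVP//B3LYP-D3(BJ)/def2-SVP in the gas phase. Now we change the functional and keep that basis set. Next in line we find a barrier that comes to 16.0 kcal/mol in electronic energy above the separated molecules at PBE0-D3(BJ)/def2-TZVP//B3LYP-D3(BJ)/def2-SVP in the gas phase. The list of barriers closes with a barrier that comes to 21.9 kcal/mol in electronic energy above the separated molecules at M06-2X/def2-TZVP//B3LYP-D3(BJ)/def2-SVP in the gas phase.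

Now the reaction energies, taken in the same order. The calculation opens with a -30.1 kcal/mol reaction energy in electronic energy between the separate, relaxed molecules of the two sides at B3LYP-D3(BJ)/def2-SVP in the gas phase. Next we have a -32.0 kcal/mol reaction energy in electronic energy between the separate, relaxed molecules of the two sides at B3LYP-D3(BJ)/6-31G(d)//B3LYP-D3(BJ)/def2-SVP in the gas phase. Then comes a -23.7 kcal/mol reaction energy in electronic energy between the separate, relaxed molecules of the two sides at B3LYP-D3(BJ)/def2-TZVP//B3LYP-D3(BJ)/def2-SVP in the gas phase. After that we write down a -33.3 kcal/mol reaction energy in electronic energy between the separate, relaxed molecules of the two sides at PBE0-D3(BJ)/def2-TZVP//B3LYP-D3(BJ)/def2-SVP in the gas phase. The list closes with a -29.8 kcal/mol reaction energy in electronic energy between the separate, relaxed molecules of the two sides at M06-2X/def2-TZVP//B3LYP-D3(BJ)/def2-SVP in the gas phase.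

Back to the barrier, and to the distance of each level from the geometry's own, once more in the same order. Set against B3LYP-D3(BJ)/def2-SVP, B3LYP-D3(BJ)/6-31G(d)//B3LYP-D3(BJ)/def2-SVP lowers the barrier, counted from the separated molecules, by 1.6 kcal/mol; both barriers are in electronic energy in the gas phase. Turning to the remaining basis set, set against B3LYP-D3(BJ)/def2-SVP, B3LYP-D3(BJ)/def2-TZVP//B3LYP-D3(BJ)/def2-SVP raises the barrier, counted from the separated molecules, by 3.4 kcal/mol; both barriers are in electronic energy in the gas phase. We move on to the other two functionals. Set against B3LYP-D3(BJ)/def2-SVP, PBE0-D3(BJ)/def2-TZVP//B3LYP-D3(BJ)/def2-SVP raises the barrier, counted from the separated molecules, by 2.6 kcal/mol; both barriers are in electronic energy in the gas phase. And for the end of our list, set against B3LYP-D3(BJ)/def2-SVP, M06-2X/def2-TZVP//B3LYP-D3(BJ)/def2-SVP raises the barrier, counted from the separated molecules, by 8.5 kcal/mol; both barriers are in electronic energy in the gas phase.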